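Noting what sits on the reacting atoms, from this drawing: `C/[C:7](=[N:9]\c1ccco1)[O:5][c:8]1ccccc1>>C[C:7]([N:9](c1ccco1)[c:8]1ccccc1)=[O:5]`. The step drawn here, read from left to right, is a Chapman rearrangement. On the left, C7 carries a methyl group, a double bond to N9 and a single bond to O5. O5 is the bridge from C7 to C8, and C8 is a carbon of an unsubstituted phenyl ring, bonded to O5 and to two ring neighbours that each bear a hydrogen. N9 carries the furan ring, attached through the furan carbon next to the ring oxygen, and holds no hydrogen. The phenyl ring counts six carbons; the furan ring counts four carbons and one oxygen. The molecule on the left is an aryl imidate. The molecule on the right is an amide: C7 is its carbonyl carbon, O5 its carbonyl oxygen, and N9 is bonded to three carbons, namely C7, C8 and the furan carbon. At C8, C8-O5 breaks and C8-N9 forms, in the same step. C8 passes from O5 to N9, and O5 and N9 are both neighbours of C7, so the shift runs between two atoms joined through one carbon. O5-C7 rises to a double bond. C7-N9 drops to a single bond. Barriers are told in electronic energy, at B3LYP-D3(BJ)/def2-SVP; every barrier is taken from the reactant at its lowest located minimum; a solvent model enters by single points alone, on the geometries optimised in the gas phase. The barrier of this step is 44.5 kcal/mol in the gas phase, 43.3 kcal/mol in a conductor-like polarizable continuum model of acetonitrile; the shift with the change of medium is -1.2 kcal/mol. With 151 steps of this class counted, a median shift of -2.1 kcal/mol is found, and a span of -3.5 kcal/mol to -1.1 kcal/mol for eight of ten; this step belongs to those counted and lies within that span. Should a further step of the class come up, take 2.1 kcal/mol off the value in the gas phase, and the result estimates that step's barrier in the conductor-like model of acetonitrile, the margin being 1.4 kcal/mol (so far does the span reach from its median); the margin speaks of the shift alone and leaves open whether the continuum model is right; the margin of this class is larger than half of its median shift (1.4 kcal/mol against 2.1 kcal/mol): in eight of ten counted steps the barrier shifts the same way, by -3.5 kcal/mol at one end and -1.1 kcal/mol at the other. Worked through for this step, 44.5 kcal/mol less 2.1 kcal/mol equals 42.4 kcal/mol, while the conductor-like model of acetonitrile gives 43.3 kcal/mol; the two lie 0.9 kcal/mol apart, inside the margin; the barrier in the gas phase, left as it is, lies 1.2 kcal/mol from the value computed in the conductor-like model of acetonitrile.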